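`O=[C:2]=[CH:1]Cl.FC(F)(F)c1cccc([CH:8]=[O:3])c1>>O=[C:2]1[C@H:1](Cl)[C@@H:8](c2cccc(C(F)(F)F)c2)[O:3]1`

`O=[C:2]=[CH:1]Cl.C1CC([CH:8]=[O:3])C1>>O=[C:2]1[C@H:1](Cl)[C@@H:8](C2CCC2)[O:3]1`

The pair shown is made of two reactions of a single class: from left to right as drawn, a [2+2] cycloaddition of a ketene with a carbonyl compound to a beta-lactone each time.

Only the group on C8 differs between the two reactions: a 3-(trifluoromethyl)phenyl group in the 3-(trifluoromethyl)phenyl member, a cyclobutyl group in the cyclobutyl member. The left-hand side of each reaction holds two separate molecules. One of them is the same in both members: a ketene with chlorine and hydrogen on C1, a double bond C1-C2, and C2 double-bonded to its own oxygen. The other is an aldehyde, whose carbonyl carbon C8 carries one hydrogen and the varied group and is double-bonded to O3. The right-hand side of each reaction is one molecule, a beta-lactone. Its ring has four atoms. That ring runs through C1, C2, O3 and C8, with C1 bonded to C8 as well as to C2.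

The new bonds on the right-hand side are C1-C8 and C2-O3. C1-C2 drops to a single bond, and C8-O3 drops to a single bond. The varied group is bonded directly to C8, an atom whose bonds change, on both sides: on the left to the carbonyl carbon, on the right to a ring carbon flanked by O3 and C1. In the cyclobutyl member, C8 is bonded to one carbon of the cyclobutyl ring. In the 3-(trifluoromethyl)phenyl member, C8 is bonded to one carbon of the benzene ring, and the trifluoromethyl group stands two ring bonds away from that carbon.

The level B3LYP-D3(BJ)/def2-SVP and the gas phase are common to the four reaction energies; the four numbers rest on the structures optimised at B3LYP-D3(BJ)/def2-SVP, on which the harmonic frequencies are computed at the same level; which member has the lower, that is the more negative, reaction energy is said only for differences above 1.0 kcal/mol; for both members the reaction energy is taken between the separate, relaxed molecules of the two sides, right-hand side less left-hand side; free energy is meant at 298.15 K, with each molecule as an ideal gas at 1 atm; a product that is one molecule has less free motion than the two reactants had, and only the free energy counts that loss of entropy.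

In electronic energy the 3-(trifluoromethyl)phenyl member shows a reaction energy of -33.1 kcal/mol, the cyclobutyl member one of -39.0 kcal/mol; the difference comes to 5.9 kcal/mol, and the lower value belongs to the cyclobutyl member.

In free energy, -16.7 kcal/mol is computed as the reaction energy of the 3-(trifluoromethyl)phenyl member, -20.9 kcal/mol as that of the cyclobutyl member; the cyclobutyl member's reaction energy is the lower of the two, by 4.2 kcal/mol.

The difference, the cyclobutyl member's reaction energy less the 3-(trifluoromethyl)phenyl member's, is itself a reaction energy: that of a formal exchange, the cyclobutyl member's reaction run forwards and the 3-(trifluoromethyl)phenyl member's run backwards.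

The 3-(trifluoromethyl)phenyl member's reaction energy shifts by +16.4 kcal/mol between electronic energy and free energy; the cyclobutyl member's shifts by +18.1 kcal/mol; that takes the difference from -5.9 kcal/mol to -4.2 kcal/mol: a change of 1.7 kcal/mol.

Within the class (461 counted pairs from 357 reactions), a pair's difference changes by a median of 0.3 kcal/mol, against 18.1 kcal/mol for a reaction energy alone, both as sizes; in eight pairs out of ten the change is 0.7 kcal/mol or less; of 393 pairs with a lower member in electronic energy, that member is still the lower in free energy in 378, the other one in none, and the call is too close in 15; that count includes this pair.

Given a further pair from this class, the difference in free energy can be put equal to the one in electronic energy, a rule that is off by 0.7 kcal/mol or less eight times out of ten; in 378 of the 393 ranked pairs the lower member stays the same; single reaction energies are shifted at least twice as much, 18.1 kcal/mol against 0.3 kcal/mol in the median; the counts compare one setting with the other and give no verdict on the harmonic treatment.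

This pair: a change of 1.7 kcal/mol in the difference, outside the 0.7 kcal/mol that covers eight pairs in ten; and the cyclobutyl member keeps the lower reaction energy from electronic energy to free energy.

How often such an estimate holds was counted on some computed cases of the class; for further cases it may hold less often.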